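In the diene `[CH2:3]=[CH:4]/[CH:9]=[CH:8]/c1ccco1` a furan ring sits on C8, while the other terminus, C3, is an unsubstituted methylene end. Between them stand C9 and C4, each bearing one hydrogen. The partner `C[N:7]=[O:5]` offers a nitrogen-oxygen double bond, with a methyl group on N7 and nothing on O5. The product `C[N:7]1[CH2:3][CH:4]=[CH:9][C@@H:8](c2ccco2)[O:5]1` is a six-membered ring in which N7 is joined to C3 and O5 to C8, so the oxygen ends up next to the carbon that carries the furan ring. As drawn, two bonds form: C3-N7 is a new bond and C8-O5 is a new bond. C4-C9 rises to a double bond. C3-C4 drops to a single bond, C9-C8 drops to a single bond, and N7-O5 drops to a single bond. The labelled equation is `c1coc(/[CH:8]=[CH:9]/[CH:4]=[CH2:3])c1.C[N:7]=[O:5]>>C[N:7]1[CH2:3][CH:4]=[CH:9][C@@H:8](c2ccco2)[O:5]1`.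

At the saddle point the reacting atoms form a ring of six atoms, and the arrangement is endo. This saddle point and the minima on both sides were optimised at B3LYP-D3(BJ)/def2-SVP in the gas phase; every other level discussed below is a single point on those geometries. What remains open is a matter of numbers. How high is the barrier at the geometry's own level? By how much does that number differ when the same structures are evaluated at the other five levels?

A convention is needed at this point: what follows is electronic energy at B3LYP-D3(BJ)/def2-SVP in the gas phase wherever nothing else is named, with each barrier counted from the separated molecules.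

The shifts come before the barriers themselves, beginning with the level that shares its functional name with the geometry's own. For this saddle point, in electronic energy in the gas phase, the change from B3LYP-D3(BJ)/def2-SVP to B3LYP/6-31G(d)//B3LYP-D3(BJ)/def2-SVP raises the barrier, counted from the separated molecules, by 6.1 kcal/mol (this shift includes the effect of dropping the dispersion correction). With the next level, in electronic energy in the gas phase, the change from B3LYP-D3(BJ)/def2-SVP to PBE0-D3(BJ)/def2-SVP//B3LYP-D3(BJ)/def2-SVP moves the barrier, counted from the separated molecules, by 0.3 kcal/mol, which counts as about the same. Two levels carry the same functional name with different basis sets. For one of them, in electronic energy in the gas phase, the change from B3LYP-D3(BJ)/def2-SVP to ωB97X-D/def2-SVP//B3LYP-D3(BJ)/def2-SVP raises the barrier, counted from the separated molecules, by 5.5 kcal/mol. For its partner, in electronic energy in the gas phase, the change from B3LYP-D3(BJ)/def2-SVP to ωB97X-D/def2-TZVP//B3LYP-D3(BJ)/def2-SVP raises the barrier, counted from the separated molecules, by 9.0 kcal/mol. Finally, in electronic energy in the gas phase, the change from B3LYP-D3(BJ)/def2-SVP to M06-2X/def2-TZVP//B3LYP-D3(BJ)/def2-SVP raises the barrier, counted from the separated molecules, by 8.5 kcal/mol.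

The barriers are now set side by side for this one case only: on the geometries optimised at B3LYP-D3(BJ)/def2-SVP, the saddle point's and those of the minima on both sides, the barrier in electronic energy above the separated molecules in the gas phase comes to 2.5 kcal/mol at B3LYP-D3(BJ)/def2-SVP, 8.6 kcal/mol at B3LYP/6-31G(d), 11.0 kcal/mol at M06-2X/def2-TZVP, 2.2 kcal/mol at PBE0-D3(BJ)/def2-SVP, 8.0 kcal/mol at ωB97X-D/def2-SVP and 11.5 kcal/mol at ωB97X-D/def2-TZVP.

The reaction energies are a separate matter, and two of them mark what this step yields. The geometry's own level gives a reaction energy of -29.1 kcal/mol in electronic energy between the separate, relaxed molecules of the two sides at B3LYP-D3(BJ)/def2-SVP in the gas phase. The single point at the last level named above gives a reaction energy of -30.7 kcal/mol in electronic energy between the separate, relaxed molecules of the two sides at M06-2X/def2-TZVP//B3LYP-D3(BJ)/def2-SVP in the gas phase.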